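Let us put the substrate on the board, `CN(C)/[CH:5]=[CH:3]/COC/[CH:7]=[CH:2]/[CH:8]=[CH2:4]`, and begin where the forecaster began. The forecaster thought of an intramolecular cycloaddition on seeing the two ends of this chain. The four carbons C7, C2, C8 and C4 are drawn as a butadiene unit, and C5 and C3 share the double bond that carries the dimethylamino group on C5. A methylene, the ether oxygen and a second methylene link C3 to C7. In the product, `CN(C)[C@H:5]1[CH2:4][CH:8]=[CH:2][C@@H:7]2COC[C@@H:3]21`, we read a cyclohexene sharing one edge with a five-membered ring that holds the oxygen.

Now the reasoning, kept brief. The forecaster judged the two partners to be a poor electronic pair. It reasoned that the amino group would make C3 the nucleophilic end of its double bond, and that the diene would have no group to pull electrons toward itself. The forecaster expected C3 to reach for C7 with the help of the tether, so it expected that bond to be the shorter one at the saddle point. The bond from C4 to the carbon bearing nitrogen was expected to remain long there. On the energy, the forecaster argued that the weak match should keep the barrier up in spite of the intramolecular set-up, and that folding a flexible ether tether should cost conformational freedom. With one bond expected to be advanced and the other expected to be at its start, the forecaster concluded that the transition state would be central overall.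

We turn to the calculation, and we start with geometry. The located saddle point is the cis one, and it carries a single imaginary frequency of 492i cm-1. We look at the bond next to the tether, and the optimised structure has C7-C3 measuring 2.03 Å at the transition state. On that distance, the forecast of 2.12 Å for C7-C3 came out 0.09 Å too long, which counts as a hit. At the outer end of the diene we find C4-C5 measuring 2.50 Å. The forecast of 2.60 Å for C4-C5 came out 0.10 Å too long, which counts as a hit. For scale we note where these two distances end: the path arrives at C4-C5 measuring 1.54 Å at the product end of the path and C7-C3 measuring 1.55 Å. The motion at the saddle point is shared unevenly, too: of the stretching of the two forming bonds in the imaginary mode, C7-C3 makes up 67%.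

Next we ask how high the climb is. A word on conventions before any energy goes on the board: barriers are counted from the reactant at its lowest located minimum; unless something else is named they are given in free energy (low modes after Grimme, 1 atm), in the gas phase, at M06-2X/def2-TZVP//B3LYP-D3(BJ)/def2-SVP. For this ring closure the calculation gives a barrier in free energy (low modes after Grimme, 1 atm) above the reactant at its lowest located minimum at M06-2X/def2-TZVP//B3LYP-D3(BJ)/def2-SVP in the gas phase that comes to 33.8 kcal/mol. Set against that value, the blind forecast of 30.0 kcal/mol for the barrier in free energy (low modes after Grimme, 1 atm) above the reactant at its lowest located minimum at M06-2X/def2-TZVP//B3LYP-D3(BJ)/def2-SVP in the gas phase came out 3.8 kcal/mol too low. The other side of the profile is a reaction energy of -22.5 kcal/mol in free energy (low modes after Grimme, 1 atm) between the separate, relaxed molecules of the two sides at M06-2X/def2-TZVP//B3LYP-D3(BJ)/def2-SVP in the gas phase.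

What remains is how far the bonding has come at the top. Again a convention to begin with: bond orders are Wiberg bond orders in the IAO basis and charges are IAO charges, at B3LYP-D3(BJ)/def2-SVP. For the two new bonds, the bond order of C4-C5 at the transition state, 0.28, is smaller than that of C7-C3, 0.50. Among the pi bonds we read C4-C8 with a bond order of 1.53 at the transition state, C2-C7 with a bond order of 1.36 and C5-C3 with a bond order of 1.33, and in the middle of the diene C8-C2 with a bond order of 1.41. Expressed as progress, C7-C3 has made 51% of its change in bond order, while C4-C5 has made 29% of its change in bond order. Over both, the two forming bonds have made 40% of their change in bond order on average. As to the course of the events, along the path the bonds change in one stage. That brings us to the position of the saddle point along the path: the blind forecast that the transition state would be central does not hold: this is an early transition state.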